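`O=C1CC[N+:9](=[CH2:5])[N-:8]1.CC[C:7](C)=[CH2:3]`

Notes on one position: the group on C7 of the alkene, tried as ethyl, acetamido, cyclopropyl and methoxymethyl. Everything else stays put. The partner ring is `O=C1CC[N+:9](=[CH2:5])[N-:8]1` in all four, and the ethyl alkene with its labels is `CC[C:7](C)=[CH2:3]`. The whole step for the ethyl member is `O=C1CC[N+:9](=[CH2:5])[N-:8]1.CC[C:7](C)=[CH2:3]>>CC[C@:7]1(C)[N:8]2C(=O)CC[N:9]2[CH2:5][CH2:3]1`.

Reading the partner ring: N9 carries the formal plus charge and a double bond to the methylene carbon C5, while N8 carries the formal minus charge and is bonded to N9 and to the carbonyl carbon. That ring has five atoms: two nitrogens, two methylene carbons and a carbonyl carbon. On the alkene, C7 is double-bonded to the terminal methylene carbon C3, and C7 bears a methyl group in all four members beside the group that varies.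

Two bonds form in every member: C5-C3 and N8-C7. Note to self: the two methylene ends meet, and the carbon that holds the varied group goes to the nitrogen. C5-N9 drops to a single bond and C3-C7 drops to a single bond. No bond breaks in the drawing. The product has two five-membered rings that share the nitrogen-nitrogen bond: the old ring and a new one. In that product, C7 has four neighbours other than hydrogen: N8, C3, the methyl group and the varied group.

The other three alkenes are `[CH2:3]=[C:7](C)NC(C)=O` with acetamido, `[CH2:3]=[C:7](C)C1CC1` with cyclopropyl and `[CH2:3]=[C:7](C)COC` with methoxymethyl. What differs sits directly on C7, the alkene carbon that bonds to N8. C3 and C5, the other pair, carry the same two hydrogens each in all four, and nothing changes anywhere in the partner ring.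

Grouping by the atom that touches C7: acetamido puts a nitrogen there, an amide nitrogen that bears one hydrogen and an acetyl group. Ethyl, cyclopropyl and methoxymethyl each put a carbon there. Within those three, ethyl and methoxymethyl both attach through a methylene carbon, and cyclopropyl attaches through a carbon of a three-membered ring. Ethyl and methoxymethyl part ways one atom further out, where ethyl has a carbon and methoxymethyl has an ether oxygen. That oxygen stands two bonds from C7, and the acetamido nitrogen stands one bond from C7.

Open questions for now: how high is the barrier with each group, and what does the whole step release with each group? For all energies here, energies are given in electronic energy at ωB97M-V/def2-TZVP//B3LYP-D3(BJ)/def2-SVP in the gas phase and a barrier is counted from the complex of the two partners, unless something else is named. The members are compared by their endo transition states, and the exo ones are left out. Endo and exo go by the alkene's methyl group here, and not by the group that is varied.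

Barriers next, all four side by side. In rising order of the barrier in electronic energy above the complex of the two partners at ωB97M-V/def2-TZVP//B3LYP-D3(BJ)/def2-SVP in the gas phase: the methoxymethyl member, 15.2 kcal/mol, and the ethyl member, 16.1 kcal/mol, and the cyclopropyl member, 16.2 kcal/mol, about the same; the acetamido member, 19.0 kcal/mol. The gap across the series comes to a range of 3.8 kcal/mol between the lowest and the highest value of the barrier in electronic energy above the complex of the two partners at ωB97M-V/def2-TZVP//B3LYP-D3(BJ)/def2-SVP in the gas phase in the series.

Now the energy of the whole step, for each group. In rising order of the reaction energy in electronic energy between the minima at the two ends of the path at ωB97M-V/def2-TZVP//B3LYP-D3(BJ)/def2-SVP in the gas phase: the ethyl member, -39.2 kcal/mol; the cyclopropyl member, -37.3 kcal/mol; the methoxymethyl member, -35.2 kcal/mol; the acetamido member, -28.3 kcal/mol.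

Next, the bonding at the saddle point, where the two new bonds can be compared. For these notes, bond orders are Wiberg bond orders in the IAO basis, at B3LYP-D3(BJ)/def2-SVP. Where on the path does the saddle point sit? The transition state is early in all four members.

Which of the two new bonds has come further, and does the answer depend on the group? Start with the plain alkyl case. C5-C3 has made 42% of its change in bond order at the transition state of the ethyl member, and N8-C7 has made 23% of its change in bond order.

Now the one group with a nitrogen on C7. C5-C3 has made 45% of its change in bond order at the transition state of the acetamido member, and N8-C7 has made 18% of its change in bond order.

Then the two remaining groups that attach through carbon. C5-C3 is further along than N8-C7 at the transition state of the cyclopropyl member, and C5-C3 is further along than N8-C7 at the transition state of the methoxymethyl member.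

What about one number for the pair of bonds? Here are the two groups looked at in detail. The two forming bonds have made 33% of their change in bond order on average at the transition state of the ethyl member, and the two forming bonds have made 32% of their change in bond order on average at the transition state of the acetamido member.

Then the distance between the two methylene ends, C5 and C3, for all four groups. The optimised saddle points have C5-C3 at 2.12 Å at the transition state of the ethyl member and C5-C3 at 2.08 Å at the transition state of the acetamido member. Beside these stand C5-C3 at 2.08 Å at the transition state of the cyclopropyl member and C5-C3 at 2.09 Å at the transition state of the methoxymethyl member.

Last question for these notes: how evenly do the two new bonds change with each group on C7? In rising order of the synchronicity at the transition state: the acetamido member, 0.57, and the cyclopropyl member, 0.62, about the same; the methoxymethyl member, 0.69, and the ethyl member, 0.72, about the same.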